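The bonds to be made and broken stand in the drawn reaction `C[CH2:8][S:1][S@@:3](c1ccncc1)=[O:9]>>C[CH:8]=[S:1].c1cc([S:3][OH:9])ccn1`: H8-O9 forms, while H8-C8 and S1-S3 break. In the reactant, C8 carries a methyl group, H8 and S1. S1 is joined to S3, and S3 bears O9 and a six-membered pyridine ring, attached through the ring carbon opposite the nitrogen. H8 therefore leaves C8 and ends on O9. C8-S1 rises to a double bond in `C[CH:8]=[S:1]`, and S3-O9 drops to a single bond. The other product is `[OH:9][S:3]c1ccncc1`, in which O9 carries the former H8 and S3 keeps the ring.

The step drawn here, read from left to right, is a syn elimination of a thiosulfinate over five centres, giving a thiocarbonyl compound and a sulfenic acid.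

The saddle point of this step and the minima on both sides were optimised at B3LYP-D3(BJ)/def2-SVP, and each other level in this account is a single point on those geometries. How high does the saddle point stand above the reactant? How far apart do the levels place that number? And what energy separates the two sides of the reaction?

Unless something else is named, barriers are counted from the reactant at its lowest located minimum and given in electronic energy, in the gas phase, at B3LYP-D3(BJ)/def2-SVP. The geometry's own level opens the account with a 17.0 kcal/mol barrier above the reactant at its lowest located minimum, in electronic energy at B3LYP-D3(BJ)/def2-SVP in the gas phase. The first single point gives a 26.9 kcal/mol barrier above the reactant at its lowest located minimum, in electronic energy at M06-2X/def2-TZVP//B3LYP-D3(BJ)/def2-SVP in the gas phase. The second single point gives a 25.6 kcal/mol barrier above the reactant at its lowest located minimum, in electronic energy at PBE0-D3(BJ)/def2-TZVP//B3LYP-D3(BJ)/def2-SVP in the gas phase.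

Now the reaction energies, taken in the same sequence of levels. The geometry's own level yields a 13.3 kcal/mol reaction energy between the separate, relaxed molecules of the two sides, in electronic energy at B3LYP-D3(BJ)/def2-SVP in the gas phase. Next comes a 16.6 kcal/mol reaction energy between the separate, relaxed molecules of the two sides, in electronic energy at M06-2X/def2-TZVP//B3LYP-D3(BJ)/def2-SVP in the gas phase. The last entry in the sequence is a 23.9 kcal/mol reaction energy between the separate, relaxed molecules of the two sides, in electronic energy at PBE0-D3(BJ)/def2-TZVP//B3LYP-D3(BJ)/def2-SVP in the gas phase.

What separates each single-point barrier from the barrier at the geometry's own level? Taking the levels in the same sequence, from B3LYP-D3(BJ)/def2-SVP to M06-2X/def2-TZVP//B3LYP-D3(BJ)/def2-SVP the barrier, counted from the reactant at its lowest located minimum, rises by 9.9 kcal/mol; both barriers are in electronic energy in the gas phase. For the remaining level, from B3LYP-D3(BJ)/def2-SVP to PBE0-D3(BJ)/def2-TZVP//B3LYP-D3(BJ)/def2-SVP the barrier, counted from the reactant at its lowest located minimum, rises by 8.6 kcal/mol; both barriers are in electronic energy in the gas phase.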